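What did the forecaster have? The structures, the bonds that change, the level and the medium. What did it lack? Every number of the calculation. I start where it started, with the drawing: `CC/[N:6]=[C:4](\C)[O:1][C:5](=O)c1cccc(C#N)c1>>CC[N:6]([C:4](C)=[O:1])[C:5](=O)c1cccc(C#N)c1`.

The step drawn here, read from left to right, is a Mumm rearrangement.

I read the left side first. The ethyl group sits on N6. N6 is double-bonded to C4. C4 carries a methyl group and O1. O1 is bound to C5, a carbonyl carbon. C5 carries a benzene ring, and that ring has a cyano group in the meta position. Now the right side. N6 carries the ethyl group, C4 and C5, so it has three carbon neighbours. C4 is now a carbonyl carbon, with O1 as its oxygen. C5 keeps its own carbonyl oxygen and its ring. So C5 is the carbon that changes partner, from O1 to N6. N6-C5 forms. O1-C5 breaks. C4-O1 rises to a double bond. C4-N6 drops to a single bond. I commit to that reading.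

Now I follow the forecaster. The forecaster pictured N6, C4, O1 and C5 engaged at once in one cyclic arrangement. It reasoned that the nitrogen lone pair should push into C5 and that O1-C5 should loosen in the same motion. The forecaster expected the cyano group to make C5 more electrophilic and, mistakenly, the departing oxygen a better leaving partner: the cyano group is on the ring that stays with C5, not on the fragment that leaves with O1. It thought both effects should lower the barrier. The forecaster argued that the cyclic arrangement and the twist needed to bring the nitrogen to C5 would work against them. It reasoned that a strongly downhill step should have a transition state that is not late. The forecaster concluded that both partial bonds should be formed to a like degree, with a central transition state. It expected N6-C5 to be a little longer there than O1-C5.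

I turn to the calculation. The level is ωB97M-V/def2-TZVP//B3LYP-D3(BJ)/def2-SVP in the gas phase, the energies are given in electronic energy and a barrier is counted from the reactant at its lowest located minimum, unless something else is named. The two ends of the step come first. The step has a reaction energy of -13.2 kcal/mol in electronic energy between the reactant and the product, each at its lowest located minimum at ωB97M-V/def2-TZVP//B3LYP-D3(BJ)/def2-SVP in the gas phase. Then the climb. Level after level on the same structures (the saddle point and the minima on both sides, from B3LYP-D3(BJ)/def2-SVP), the barrier in electronic energy above the reactant at its lowest located minimum in the gas phase reads 20.0 kcal/mol at B3LYP-D3(BJ)/def2-SVP, 20.1 kcal/mol at B3LYP-D3(BJ)/def2-TZVP, 18.5 kcal/mol at PBE0-D3(BJ)/def2-SVP, 20.2 kcal/mol at ωB97X-D/6-311+G(d,p) and 20.8 kcal/mol at ωB97M-V/def2-TZVP. The blind forecast of 27.0 kcal/mol for the barrier in electronic energy above the reactant at its lowest located minimum at ωB97M-V/def2-TZVP//B3LYP-D3(BJ)/def2-SVP in the gas phase was 6.2 kcal/mol too high.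

What does the saddle point look like? The optimised structure has a single imaginary frequency of 358i cm-1. I follow the forming bond next. The product end carries an N6-C5 distance of 1.41 Å at the product end of the path. The saddle point carries an N6-C5 distance of 1.83 Å at the transition state. The forecast of 1.95 Å for N6-C5 was 0.12 Å too long, which counts as a hit.

Now the breaking bond. The reactant end carries an O1-C5 distance of 1.39 Å at the reactant end of the path. The saddle point carries an O1-C5 distance of 1.70 Å at the transition state. The forecast of 1.85 Å for O1-C5 was 0.15 Å too long, which counts as a hit.

By bond order is meant the Wiberg bond order in the IAO basis, by charge the IAO charge, at B3LYP-D3(BJ)/def2-SVP. I ask how far each bond has come. Around C5 the saddle point shows an N6-C5 bond order of 0.47 at the transition state and an O1-C5 bond order of 0.54. Around C4 it shows a C4-O1 bond order of 1.25 and a C4-N6 bond order of 1.57.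

I check the charges on N6 and O1. The reactant end has -0.33 e on N6 at the reactant end of the path and -0.35 e on O1. The saddle point has -0.25 e on N6 at the transition state and -0.42 e on O1.

The imaginary mode comes next. Of the stretching of the two forming and breaking bonds in the imaginary mode, N6-C5 makes up 49%. Of the stretching of the two forming and breaking bonds in the imaginary mode, O1-C5 makes up 51%.

Bond order settles my last question. N6-C5 has made 43% of its change in bond order at the transition state, and O1-C5 has made 43% of its change in bond order. The blind forecast that the transition state would be central holds: the saddle point is central.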